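`C[C:3]([CH:8]=[CH2:9])=[CH2:2].C/[CH:5]=[CH:7]/[N+](=O)[O-]`

Let us begin with the ring of atoms in which the bonds change: C2, C3, C8, C9, C7 and C5, six reacting atoms closed into a ring at the saddle point, in the exo arrangement. The diene `[CH2:9]=[CH:8][C:3](=[CH2:2])C` brings C2, C3, C8 and C9, with a methyl group on C3. The nitroalkene `C/[CH:5]=[CH:7]/[N+](=O)[O-]` brings C5, which bears a methyl group, and C7, which bears the nitro group. With labels the step is `C[C:3]([CH:8]=[CH2:9])=[CH2:2].C/[CH:5]=[CH:7]/[N+](=O)[O-]>>C[C:3]1=[CH:8][CH2:9][C@@H:7]([N+](=O)[O-])[C@H:5](C)[CH2:2]1`.

We read the changes off the drawing. C9-C7 forms and C2-C5 forms. C8-C3 rises to a double bond. C9-C8 drops to a single bond, C3-C2 drops to a single bond, and C7-C5 drops to a single bond. The product `CC1=CC[C@@H]([N+](=O)[O-])[C@H](C)C1` holds a cyclohexene ring with the nitro group and the methyl group on neighbouring carbons.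

Now we need an energy, and a convention for it: what follows is electronic energy at B3LYP-D3(BJ)/def2-SVP in the gas phase wherever nothing else is named, with each barrier counted from the separated molecules. The saddle point and the minima on both sides are optimised at this level, and every other level is a single point on those geometries.

What is open? How high is the barrier, and how much does the number depend on the level at which we quote it? What does the dispersion term contribute?

We take the dispersion term as our starting entry: at B3LYP-D3(BJ)/def2-SVP, in electronic energy, the D3(BJ) dispersion term lowers the barrier, counted from the separated molecules, by 10.3 kcal/mol.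

Then the other levels, one name after another. For the next one, set against B3LYP-D3(BJ)/def2-SVP, ωB97X-D/def2-SVP//B3LYP-D3(BJ)/def2-SVP raises the barrier, counted from the separated molecules, by 3.9 kcal/mol, both in electronic energy in the gas phase. With the triple-zeta basis set, set against B3LYP-D3(BJ)/def2-SVP, M06-2X/def2-TZVP//B3LYP-D3(BJ)/def2-SVP raises the barrier, counted from the separated molecules, by 5.7 kcal/mol, both in electronic energy in the gas phase. And for the remaining level, set against B3LYP-D3(BJ)/def2-SVP, ωB97M-V/def2-TZVP//B3LYP-D3(BJ)/def2-SVP raises the barrier, counted from the separated molecules, by 7.0 kcal/mol, both in electronic energy in the gas phase.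

With the shifts on the board we write the barriers themselves beside them: with the saddle point and the minima on both sides kept as optimised at B3LYP-D3(BJ)/def2-SVP, the barrier in electronic energy above the separated molecules in the gas phase comes to 10.5 kcal/mol at B3LYP-D3(BJ)/def2-SVP, 20.8 kcal/mol at B3LYP/def2-SVP, 16.2 kcal/mol at M06-2X/def2-TZVP, 17.5 kcal/mol at ωB97M-V/def2-TZVP and 14.4 kcal/mol at ωB97X-D/def2-SVP.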